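The question is which bonds this step changes and where the shift of its computed barrier stands in its class. As drawn, `CC[C:6]#[N+:1][N-:4]C.C[C:3](C1CC1)=[CH2:9]>>CC[C:6]1=[N:1][N:4](C)[C@@:3](C)(C2CC2)[CH2:9]1` places an ethyl group on C6 and a methyl group on N4 of the one molecule, and a methyl group and a cyclopropyl group on C3 of the other, where C9 is a methylene end. The step drawn here, read from left to right, is a 1,3-dipolar cycloaddition of a nitrile imine to an alkene. The nitrile imine `CC[C:6]#[N+:1][N-:4]C` holds the sequence C6, N1, N4, with a triple bond C6-N1, a formal positive charge on N1 and a formal negative charge on N4. The alkene `[CH2:9]=[C:3](C)C1CC1` has its double bond between C3 and C9. Two bonds form: C6-C9 joins the carbon end of the sequence to the methylene end, and N4-C3 joins its nitrogen end to the substituted alkene carbon. C9-C3 drops to a single bond. C6-N1 is drawn triple on the left and double on the right, and the product carries no formal charges. The product `CC[C:6]1=[N:1][N:4](C)[C@@:3](C)(C2CC2)[CH2:9]1` has a five-membered ring made of C6, N1, N4, C3 and C9, with C3 drawn as a stereocentre of one defined configuration. One level serves throughout, B3LYP-D3(BJ)/def2-SVP, and the energies are electronic; the zero of every barrier is the separated molecules; nothing was optimised in a solvent model: the gas-phase geometries are kept, and the energy in such a model is computed on them as they are. This step's barrier stands at 2.1 kcal/mol in the gas phase and at 4.2 kcal/mol in a conductor-like polarizable continuum model of acetonitrile: the change of medium shifts the barrier by +2.1 kcal/mol. Across the 217 steps counted in this class, the shifts centre on a median of +2.2 kcal/mol, with eight of ten inside +1.4 kcal/mol to +3.0 kcal/mol; this step is one of the counted; it lies within that span. Should a further step of the class come up, add 2.2 kcal/mol to its barrier in the gas phase to estimate the one in the conductor-like model of acetonitrile; the margin that goes with the estimate is 0.8 kcal/mol, the farthest that the span runs from its median; what the margin covers is the shift's spread among the counted steps, not a model's error. Taking this step as the case, 2.1 kcal/mol plus 2.2 kcal/mol is 4.3 kcal/mol, and the calculation in the conductor-like model of acetonitrile has 4.2 kcal/mol, so that 0.1 kcal/mol lies between the two, inside the margin; with nothing added the gap would be 2.1 kcal/mol.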